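Let us put the two molecules on the board: partner A is `[CH:3]#[N+:7][CH2-:1]`, which bears C1, C3 and N7, and partner B is `C/[CH:6]=[CH:8]/C`, which bears C6 and C8. We start with the frontier orbitals. The calculation places the HOMO of partner A at -5.8 eV at B3LYP-D3(BJ)/def2-SVP and the LUMO of partner A at -0.5 eV at B3LYP-D3(BJ)/def2-SVP. For the alkene we have the HOMO of partner B at -6.6 eV at B3LYP-D3(BJ)/def2-SVP and the LUMO of partner B at 0.7 eV at B3LYP-D3(BJ)/def2-SVP. Which pairing of filled and empty orbital lies closer in energy? Here the gap from the HOMO of partner B to the LUMO of partner A at B3LYP-D3(BJ)/def2-SVP, 6.1 eV, is smaller than the gap from the HOMO of partner A to the LUMO of partner B at B3LYP-D3(BJ)/def2-SVP, 6.4 eV.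

Now the bonds. In partner A the nitrogen N7 stands between the two carbon ends C3 and C1, with a formal positive charge on N7 and a formal negative charge on C1. In partner B each of C6 and C8 carries one methyl group, and the two methyl groups are trans across the double bond. The product is a five-membered ring. To get there, C3-C6 forms and C1-C8 forms, C3-N7 drops to a double bond, and C6-C8 drops to a single bond. Do the two new bonds close in one event, and how far apart are the ends at the top of the path?

The optimised saddle point has 2.41 Å for C3-C6 and 2.44 Å for C1-C8 at the transition state. We also want a measure of bonding, and by bond order is meant the Wiberg bond order in the IAO basis, at B3LYP-D3(BJ)/def2-SVP. On that measure the bond order of C3-C6 at the transition state, 0.25, and that of C1-C8, 0.25, are about the same. The alkene bond shows a bond order of 1.64 for C6-C8 at the transition state. As for the position on the path, the saddle point is early. Following the path through the saddle point, we see that along the path C1-C8 and C3-C6 change together, and the path runs in one stage.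

What does it cost to bend each partner into this geometry? One convention before any energy goes on the board: unless something else is named, an energy here is an electronic energy at PBE0-D3(BJ)/def2-SVP on geometries from B3LYP-D3(BJ)/def2-SVP in the gas phase, and a barrier is counted from the separated molecules. In the computed decomposition the 12.6 kcal/mol of electronic energy to distort partner A, the 6.2 kcal/mol of electronic energy to distort partner B and the electronic interaction energy of -10.9 kcal/mol between them add up to the barrier of 7.9 kcal/mol in electronic energy above the separated molecules at B3LYP-D3(BJ)/def2-SVP in the gas phase.

How high is the climb in our convention, then? We obtain a 7.0 kcal/mol barrier in electronic energy above the separated molecules at PBE0-D3(BJ)/def2-SVP//B3LYP-D3(BJ)/def2-SVP in the gas phase. And where does the step end? The ring closure comes with a reaction energy in electronic energy between the separate, relaxed molecules of the two sides at PBE0-D3(BJ)/def2-SVP//B3LYP-D3(BJ)/def2-SVP in the gas phase that comes to -78.7 kcal/mol.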